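`CCC[CH:8]1[CH2:1][O:5][CH2:3]1`

As drawn, a propyl chain sits on C8 of the ring, and two methylene groups, C1 and C3, stand next to it: `CCC[CH:8]1[CH2:1][O:5][CH2:3]1>>CCC[CH:8]=[CH2:3].[O:5]=[CH2:1]`. This step is classed by the bonds that change in it: a carbon-carbon bond breaks, a carbon-oxygen bond breaks, a carbon-carbon single bond becomes a double bond and a carbon-oxygen single bond becomes a double bond; the other members are steps that start from one molecule, taken from two public data sets and computed anew, that share this pattern. Of a structure only the changing bonds, and which of them have an atom in common, decide on membership; 9 non-hydrogen atoms is the largest member's size. The reactant is an oxetane, a saturated four-membered ring of C8, C1, O5 and C3, and it holds no double bond. C8 is the only ring atom with a substituent: it bears one hydrogen and the propyl chain, and it is bonded to both C1 and C3. O5 links C1 and C3 on the opposite side of the ring and bears nothing else. No atom in the drawing carries a formal charge. One molecule enters the step and two leave it. The ring is cut at two opposite bonds: C8-C1 breaks and O5-C3 breaks. At the saddle point the reacting atoms form a ring of four atoms. C8-C3 rises to a double bond, and the new alkene, pentene, has the propyl chain and one hydrogen on C8 and two hydrogens on C3. C1-O5 rises to a double bond, and the new carbonyl compound, formaldehyde, has two hydrogens on C1. Gas phase, electronic energies, barriers from the minimum at the reactant end of the path; the geometries come from B3LYP-D3(BJ)/def2-SVP. 69.0 kcal/mol at B3LYP/def2-SVP, 68.5 kcal/mol at B3LYP-D3(BJ)/def2-SVP: this step's barrier moves by -0.5 kcal/mol between the two. Its class, 99 steps computed alike, has a median of -0.5 kcal/mol for that change, with eight of ten from -0.8 kcal/mol to -0.2 kcal/mol: this step lies inside that span. Take the barrier at B3LYP/def2-SVP of a next step computed alike and add the median of its class; the barrier at B3LYP-D3(BJ)/def2-SVP should lie within 0.3 kcal/mol of that: of the steps counted, eight of ten or more bear that out. With nothing added this step's barriers at B3LYP/def2-SVP and at B3LYP-D3(BJ)/def2-SVP lie 0.5 kcal/mol apart; the class's median added gives a sum of 68.5 kcal/mol, 0.0 kcal/mol away: within the allowance. This step is itself among the 99 steps counted.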